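`CC(C)(C)[C@@H:5]1[C:6](=O)[CH:4]=[C:1]1Cl`

Note to self: one saddle point, three levels. Start from the drawing. The ring has four carbons. C5 carries a tert-butyl group and one hydrogen, and it is a stereocentre as drawn. C5 is bonded to both C6 and C1. C6 is the carbonyl carbon, C4 carries a hydrogen, C1 carries the chlorine, and a double bond joins C4 and C1.

The step as drawn: `CC(C)(C)[C@@H:5]1[C:6](=O)[CH:4]=[C:1]1Cl>>CC(C)(C)/[CH:5]=[C:1](/Cl)[CH:4]=[C:6]=O`.

Reading across the arrow: C6-C5 breaks, and the ring is gone. C1-C5 rises to a double bond, C4-C1 drops to a single bond, and C6-C4 rises to a double bond. That leaves C6 with two double bonds, one to C4 and one to oxygen. The tert-butyl group stays on C5 and the chlorine stays on C1. C5 is no longer a stereocentre on the right-hand side.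

As drawn, from left to right, this step is an electrocyclic ring opening of a cyclobutenone to a vinylketene.

The saddle point and the minima on both sides were optimised at B3LYP-D3(BJ)/def2-SVP in the gas phase. The two other levels here, B3LYP/6-31G(d) and M06-2X/6-31G(d), are single points on those geometries. One convention before any energy: the level is B3LYP-D3(BJ)/def2-SVP in the gas phase and the energies are given in electronic energy, unless something else is named; a barrier is counted from the reactant at its lowest located minimum.

What is open? How far does each single point sit from the geometry's own level for this barrier, and how high is the barrier at each of the three levels?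

Shifts before barriers. Going from B3LYP-D3(BJ)/def2-SVP to B3LYP/6-31G(d)//B3LYP-D3(BJ)/def2-SVP, in electronic energy in the gas phase, moves the barrier, counted from the reactant at its lowest located minimum, by 0.7 kcal/mol, which counts as about the same. For the other single point, going from B3LYP-D3(BJ)/def2-SVP to M06-2X/6-31G(d)//B3LYP-D3(BJ)/def2-SVP, in electronic energy in the gas phase, raises the barrier, counted from the reactant at its lowest located minimum, by 3.5 kcal/mol.

Now the barriers themselves. In the calculation, keeping the structures of the saddle point and of the minima on both sides as B3LYP-D3(BJ)/def2-SVP gave them, the barrier in electronic energy above the reactant at its lowest located minimum in the gas phase is 28.5 kcal/mol at B3LYP-D3(BJ)/def2-SVP, 27.8 kcal/mol at B3LYP/6-31G(d) and 32.0 kcal/mol at M06-2X/6-31G(d).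

One question remains: how far apart do the two sides of the step lie?

The step as drawn carries a reaction energy in electronic energy between the separate, relaxed molecules of the two sides at B3LYP-D3(BJ)/def2-SVP in the gas phase that comes to 1.5 kcal/mol. The first single point brings a reaction energy in electronic energy between the separate, relaxed molecules of the two sides at B3LYP/6-31G(d)//B3LYP-D3(BJ)/def2-SVP in the gas phase that comes to 1.5 kcal/mol. The second single point brings a reaction energy in electronic energy between the separate, relaxed molecules of the two sides at M06-2X/6-31G(d)//B3LYP-D3(BJ)/def2-SVP in the gas phase that comes to 4.5 kcal/mol.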